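In `COC(OC)[C:9](=[CH2:8])/[CH:5]=[CH:2]\[CH3:3]` the carbon C9 carries three things: the dimethoxymethyl group, the terminal methylene C8, and the vinylic carbon C5. C5 is doubly bonded to C2, and C2 bears the methyl carbon C3, one of whose hydrogens is H3. The cis arrangement drawn at the C2-C5 double bond places the methyl group on the same side as C9 and its methylene end. The product `COC(OC)/[C:9]([CH3:8])=[CH:5]/[CH:2]=[CH2:3]` has the former H3 on C8. The bond H3-C3 breaks and the bond H3-C8 forms. Along the carbon chain, C3-C2 rises to a double bond, C2-C5 drops to a single bond, C5-C9 rises to a double bond, and C9-C8 drops to a single bond. The acetal group is drawn unchanged on both sides of the arrow.

How high is the saddle point of this hydrogen shift, and how does the answer depend on the kind of energy quoted and on the point from which the climb is counted? For the energies, the level is ωB97M-V/def2-TZVP//B3LYP-D3(BJ)/def2-SVP in the gas phase and the energies are given in electronic energy, unless something else is named; a barrier is counted from the reactant at its lowest located minimum. The calculation gives a barrier in electronic energy above the reactant at its lowest located minimum at ωB97M-V/def2-TZVP//B3LYP-D3(BJ)/def2-SVP in the gas phase that comes to 37.8 kcal/mol. This is the bare electronic number, and the other kinds are reached from it one correction at a time. With the vibrational ground state included, going from electronic energy to electronic energy with zero-point energy at B3LYP-D3(BJ)/def2-SVP in the gas phase lowers the barrier, counted from the reactant at its lowest located minimum, by 2.6 kcal/mol. For the thermal correction, going from electronic energy to enthalpy at B3LYP-D3(BJ)/def2-SVP in the gas phase lowers the barrier, counted from the reactant at its lowest located minimum, by 3.3 kcal/mol. The free energy of activation is the free energy of the transition state minus that of the reactant, and it is the quantity that enters the rate constant. For this step the harmonic treatment yields a barrier in free energy (harmonic, 1 atm) above the reactant at its lowest located minimum at ωB97M-V/def2-TZVP//B3LYP-D3(BJ)/def2-SVP in the gas phase that comes to 35.9 kcal/mol. What does a change of standard state do for a single molecule that rearranges? The computed value is a barrier in free energy (harmonic, 1 M) above the reactant at its lowest located minimum at ωB97M-V/def2-TZVP//B3LYP-D3(BJ)/def2-SVP in the gas phase that comes to 35.9 kcal/mol. The starting point of the count is a separate matter: following the path back from the saddle point ends in a minimum of its own, and from there one finds a barrier in electronic energy above the minimum at the reactant end of the path at ωB97M-V/def2-TZVP//B3LYP-D3(BJ)/def2-SVP in the gas phase that comes to 37.8 kcal/mol. Finally, with the low-frequency vibrations handled differently, the optimised structures lead to a barrier in free energy (low modes after Grimme, 1 atm) above the reactant at its lowest located minimum at ωB97M-V/def2-TZVP//B3LYP-D3(BJ)/def2-SVP in the gas phase that comes to 35.8 kcal/mol.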